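`C[C:3](=[CH2:2])[C:7](F)=[CH2:5].FC(F)(F)[CH:8]=[O:9]`

Six atoms carry all the change here: C2, C3, C7, C5, C8 and O9, and at the saddle point they make up a ring of six atoms, in the exo arrangement. The four carbons C2, C3, C7 and C5 come from `C[C:3](=[CH2:2])[C:7](F)=[CH2:5]`, where C3 bears the methyl group and C7 the fluorine. C8 and O9 come from `FC(F)(F)[CH:8]=[O:9]`, with the trifluoromethyl group on C8. The product is `C[C:3]1=[C:7](F)[CH2:5][C@H:8](C(F)(F)F)[O:9][CH2:2]1`.

Reading the bonds off the drawings: C5-C8 forms and C2-O9 forms, which ties the two molecules up at both methylene ends. C5-C7 drops to a single bond, C3-C2 drops to a single bond, and C8-O9 drops to a single bond. C7-C3 rises to a double bond, with the methyl group and the fluorine still on its two carbons. Two new bonds, three double bonds given up, one double bond made.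

Note to self on how the energies were obtained. The saddle point and the minima on both sides were optimised once, at the level named just below; each further level is a single point on those same structures. Convention for everything that comes next: the level is B3LYP-D3(BJ)/def2-SVP in the gas phase and the energies are given in electronic energy, unless something else is named; a barrier is counted from the separated molecules.

Questions to keep open while reading on. How high is the barrier at the level that found the geometries? What does each of the two further levels make of the same structures? Which way, and by how much, does each one differ from the starting level?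

Barriers, taken level by level: keeping the structures of the saddle point and of the minima on both sides as B3LYP-D3(BJ)/def2-SVP gave them, the barrier in electronic energy above the separated molecules in the gas phase is 10.7 kcal/mol at B3LYP-D3(BJ)/def2-SVP, 15.6 kcal/mol at M06-2X/6-311+G(d,p) and 8.9 kcal/mol at PBE0-D3(BJ)/def2-SVP.

Reaction energies next, in the same order of levels. With the geometry's own level the step has a -36.4 kcal/mol reaction energy in electronic energy between the separate, relaxed molecules of the two sides at B3LYP-D3(BJ)/def2-SVP in the gas phase. The second level in the row yields a -37.9 kcal/mol reaction energy in electronic energy between the separate, relaxed molecules of the two sides at M06-2X/6-311+G(d,p)//B3LYP-D3(BJ)/def2-SVP in the gas phase. For the third, the result is a -45.4 kcal/mol reaction energy in electronic energy between the separate, relaxed molecules of the two sides at PBE0-D3(BJ)/def2-SVP//B3LYP-D3(BJ)/def2-SVP in the gas phase.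

Now the shifts in the barrier against the geometry's own level. Going from B3LYP-D3(BJ)/def2-SVP to M06-2X/6-311+G(d,p)//B3LYP-D3(BJ)/def2-SVP, in electronic energy in the gas phase, raises the barrier, counted from the separated molecules, by 4.9 kcal/mol. Going from B3LYP-D3(BJ)/def2-SVP to PBE0-D3(BJ)/def2-SVP//B3LYP-D3(BJ)/def2-SVP, in electronic energy in the gas phase, lowers the barrier, counted from the separated molecules, by 1.8 kcal/mol.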